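`CO[C:9]([O:2][C@H:5](C(F)(F)F)[CH:3]=[CH2:1])=[CH2:4]`

Both reactants are built on one six-atom chain: C4 is a methylene end doubly bonded to C9, C9 also bears a methoxy group and O2, O2 is tied to C5, C5 to C3, and C3 is doubly bonded to the methylene end C1. The trifluoromethyl member is `[CH2:1]=[CH:3][C@H:5]([O:2][C:9](=[CH2:4])OC)C(F)(F)F` and the cyano member is `[CH2:1]=[CH:3][C@@H:5](C#N)[O:2][C:9](=[CH2:4])OC`; they differ in the one group on C5 and in nothing else. In the step, C4-C1 forms and O2-C5 breaks, while C9-O2 and C5-C3 each rise to a double bond and C4-C9 and C3-C1 each drop to a single bond. The reacting atoms form a ring of six atoms at the transition state, a chair in both members. The varied group stands directly on a reacting atom: C5 loses its bond to O2 and ends doubly bonded to C3.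

What does exchanging the group on C5 do to the barrier? Does O2-C5, the bond at the substituted carbon, stand differently against C4-C1, the new bond at the other end of the chain? How evenly do the bonds change, and where does the step end?

For the energies, what follows is electronic energy at ωB97M-V/def2-TZVP on geometries from B3LYP-D3(BJ)/def2-SVP in the gas phase wherever nothing else is named, with each barrier counted from the reactant at its lowest located minimum. In the calculation, from the trifluoromethyl member to the cyano member the barrier in electronic energy above the reactant at its lowest located minimum at ωB97M-V/def2-TZVP//B3LYP-D3(BJ)/def2-SVP in the gas phase goes down by 1.8 kcal/mol, from 24.5 kcal/mol to 22.7 kcal/mol.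

Now the two transition states. For the description of these structures, by bond order is meant the Wiberg bond order in the IAO basis, by charge the IAO charge, at B3LYP-D3(BJ)/def2-SVP. On their position along the path, the transition state is early in both members. Looking at the bonds and the reacting atoms, the two members are about the same in the mean share of their change in bond order that the two forming and breaking bonds have made, the charge on C4, the charge on O2, the charge on C5 and the charge on C1, all at the transition state.

The next matter is the bond at the substituted carbon, set against the new bond at the methylene ends. In the optimised structures, at the transition state of the cyano member, C4-C1 is less advanced than O2-C5. On the evenness of the bond changes, the synchronicity at the transition state of the cyano member, 0.63, is smaller than that at the transition state of the trifluoromethyl member, 0.74.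

The products are the open-chain esters `CO[C:9](=[O:2])[CH2:4][CH2:1]/[CH:3]=[CH:5]/C(F)(F)F` and `CO[C:9](=[O:2])[CH2:4][CH2:1]/[CH:3]=[CH:5]/C#N`, each with the varied group now on the new double bond between C3 and C5. On the energy of the whole step, the reaction energy in electronic energy between the separate, relaxed molecules of the two sides at ωB97M-V/def2-TZVP//B3LYP-D3(BJ)/def2-SVP in the gas phase for the cyano member, -43.0 kcal/mol, is lower than that for the trifluoromethyl member, -38.7 kcal/mol.

One further comparison returns to the barrier: the barrier in electronic energy above the reactant at its lowest located minimum at B3LYP-D3(BJ)/def2-SVP in the gas phase for the trifluoromethyl member, 19.4 kcal/mol, is higher than that for the cyano member, 16.8 kcal/mol.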